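`C[C:2]1(C)[CH:8]=[C:9](c2ccc(Br)cc2)[CH:1]=[CH:6][S:7]1>>C[C:2](C)=[CH:8]/[C:9](c1ccc(Br)cc1)=[CH:1]\[CH:6]=[S:7]`

`C[C:9]1=[CH:8][C:2](C)(C)[S:7][CH:6]=[CH:1]1>>C/[C:9]([CH:8]=[C:2](C)C)=[CH:1]/[CH:6]=[S:7]`

The two reactions drawn here belong to one class: read from left to right, each is a six-electron ring opening of a 2H-thiopyran, in which the bond from sulfur to the saturated ring carbon breaks, to an open-chain thiocarbonyl compound with a cis middle double bond.

The single change between the two structures is the group on C9: the 4-bromophenyl member carries a 4-bromophenyl group at that atom, and the methyl member carries a methyl group. Each reactant is a six-membered ring of five carbons and one sulfur. Read round the ring from sulfur, the atoms run S7, C2, C8, C9, C1, C6 and back to S7. C2 is the saturated ring carbon and bears two methyl groups, while C8, C1 and C6 each bear one hydrogen. The ring contains two carbon-carbon double bonds, C8-C9 and C1-C6, and S7 is singly bonded to C2 and C6. In both members one bond breaks, S7-C2, and none forms. S7-C6 rises to a double bond, as do C2-C8 and C9-C1, whereas C8-C9 and C1-C6 each drop to a single bond. C9 is bonded to neither S7 nor C2: C8 separates it from C2, and C1 and C6 separate it from S7. The varied group thus stands further off from the breaking bond, on an atom shared by C8-C9 and C9-C1. Each product is an open chain running from S7 through C6, C1, C9 and C8 to C2, with S7 as the terminal thiocarbonyl sulfur on C6, the two methyl groups on C2 at the far end, and the varied group on the middle double bond.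

The numbers compared are electronic energies in the gas phase; the two barriers have one kind of zero: the reactant at its lowest located minimum; each structure is the one optimised at B3LYP-D3(BJ)/def2-SVP, whatever the level of its energy; a gap is called only where it is larger than 1.0 kcal/mol.

For the 4-bromophenyl member the barrier at M06-2X/def2-TZVP is 30.5 kcal/mol, for the methyl member it is 29.4 kcal/mol, a gap of 1.1 kcal/mol with the methyl member as the lower.

The barriers at ωB97M-V/def2-TZVP are 32.0 kcal/mol for the 4-bromophenyl member and 30.6 kcal/mol for the methyl member: the methyl member has the lower one, by 1.4 kcal/mol.

The change from M06-2X/def2-TZVP to ωB97M-V/def2-TZVP moves the 4-bromophenyl member's barrier by +1.5 kcal/mol and the methyl member's by +1.2 kcal/mol; the gap between the two, counted as the methyl member's barrier less the 4-bromophenyl member's, changes from -1.1 kcal/mol to -1.4 kcal/mol, by 0.3 kcal/mol.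

For the 263 pairs counted in this class, which 242 reactions make up, by size, the median move is 1.2 kcal/mol for a barrier and 0.2 kcal/mol for a gap, and eight gaps of ten move by 0.4 kcal/mol or less; counted over the 154 pairs whose gap is called at M06-2X/def2-TZVP: the same order at ωB97M-V/def2-TZVP in 148, the other order in none, too close to call in 6; this pair is one of those counted.

With a further pair of the class in view, what the gap is at M06-2X/def2-TZVP serves as the estimate at ωB97M-V/def2-TZVP, and 0.4 kcal/mol is what eight of ten keep within; a single barrier is another matter: its median move, 1.2 kcal/mol, is at least twice the gap's, 0.2 kcal/mol; these numbers are on the change of level alone, not on how true either level is.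

Worked on this pair: a move of 0.3 kcal/mol, within the 0.4 kcal/mol that eight of ten keep; the methyl member has the lower barrier at M06-2X/def2-TZVP and at ωB97M-V/def2-TZVP alike: the order holds.

How often such an estimate holds was counted on some computed cases of the class; for further cases it may hold less often.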